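The methoxycarbonyl member: `COC(=O)[C:5]1=[CH:9][CH:3]=[CH:4][CH2:8][S:1]1>>COC(=O)[C:5](/[CH:9]=[CH:3]\[CH:4]=[CH2:8])=[S:1]`. The isobutyl member: `CC(C)C[C:5]1=[CH:9][CH:3]=[CH:4][CH2:8][S:1]1>>CC(C)C[C:5](/[CH:9]=[CH:3]\[CH:4]=[CH2:8])=[S:1]`.

The two reactions shown share their class: either one, taken from left to right as drawn, is a six-electron ring opening of a 2H-thiopyran, in which the bond from sulfur to the saturated ring carbon breaks, to an open-chain thiocarbonyl compound with a cis middle double bond.

Same in both reactions: the left-hand side is a six-membered ring holding one sulfur atom and five carbons. Going round it, the atoms are S1, C5, C9, C3, C4 and C8, and C8 closes back onto S1. C8 is the methylene carbon. Double bonds sit between C5 and C9 and between C3 and C4. The right-hand side is an open chain running from S1 through C5, C9, C3 and C4 to C8. S1-C8 breaks, and that is the bond the right-hand side has lost. S1-C5 rises to a double bond, which gives the thiocarbonyl end. C3-C9 rises to a double bond. C8-C4 rises to a double bond, which gives the methylene end. C9-C5 drops to a single bond, and so does C4-C3.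

The one group that changes: the methoxycarbonyl member carries a methoxycarbonyl group on C5, bonded through its carbonyl carbon, and the isobutyl member carries an isobutyl group there, bonded through its methylene carbon. On both sides of each reaction the group stands directly on C5, an atom whose bonds change. Relative to S1-C8, C5 is the neighbour of S1.

Neither kind of energy has structures of its own: structures and harmonic frequencies are those of B3LYP-D3(BJ)/def2-SVP; the reaction energies compared come from the single level B3LYP-D3(BJ)/def2-SVP, for the gas phase; one definition serves both members: right-hand side less left-hand side, taken between the reactant and the product, each at its lowest located minimum; a difference of 1.0 kcal/mol or less is too close to call; above that, the lower reaction energy is the more negative or less positive one; each free energy is that of ideal gases at 1 atm and 298.15 K.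

In electronic energy the methoxycarbonyl member shows a reaction energy of 19.2 kcal/mol, the isobutyl member one of 15.3 kcal/mol; the isobutyl member's reaction energy is the lower of the two, by 3.9 kcal/mol.

The methoxycarbonyl member has a reaction energy of 16.5 kcal/mol in free energy, the isobutyl member one of 13.1 kcal/mol: a difference of 3.4 kcal/mol, and the isobutyl member lies lower.

Run the isobutyl member's reaction forwards and the methoxycarbonyl member's backwards, on paper: the energy of that exchange is the isobutyl member's reaction energy less the methoxycarbonyl member's.

From electronic energy to free energy, -2.7 kcal/mol is the shift of the methoxycarbonyl member's reaction energy and -2.2 kcal/mol that of the isobutyl member's; the difference between the two changes by 0.5 kcal/mol, from -3.9 kcal/mol to -3.4 kcal/mol.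

In this class, where 222 pairs of 205 reactions are counted, one reaction energy shifts by 2.8 kcal/mol and a pair's difference by 0.3 kcal/mol (median sizes); in eight pairs out of ten the difference changes by 0.6 kcal/mol at most; of 181 pairs with a lower member in electronic energy, that member is still the lower in free energy in 171, the other one in none, and the call is too close in 10; the pairs counted for the class include this pair.

In the case of one more pair from this class, carry the difference in electronic energy over unchanged; eight times out of ten the difference in free energy lies within 0.6 kcal/mol of that; in 171 of the 181 ranked pairs the lower member stays the same; one reaction energy alone shifts by 2.8 kcal/mol in the median, at least double the 0.3 kcal/mol of a difference; whether the harmonic treatment is right in itself, these counts do not say.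

Held against that rule, this pair's difference changes by 0.5 kcal/mol, within the rule's 0.6 kcal/mol; in electronic energy as in free energy, the lower reaction energy belongs to the isobutyl member.

How often such an estimate holds was counted on some computed cases of the class; for further cases it may hold less often.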